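`C[C:6](C)=[N+:5]=[N-:3].COC[CH:7]=[C:1](C)C>>COC[CH:7]1[C:6](C)(C)[N:5]=[N:3][C:1]1(C)C`

`C[C:6](C)=[N+:5]=[N-:3].C[C:1](C)=[CH:7]C1CC1>>C[C:6]1(C)[N:5]=[N:3][C:1](C)(C)[CH:7]1C1CC1`

Read from left to right, both reactions drawn here are of one class: each is a 1,3-dipolar cycloaddition of a diazo compound to an alkene.

Both reactions start from the same diazo compound: C6 carries two methyl groups and is doubly bonded to N5, the central nitrogen with a formal positive charge, which is doubly bonded to N3, the terminal nitrogen with a formal negative charge. Both alkenes also share one core: C1 carries two methyl groups and is doubly bonded to C7, which carries one hydrogen and one other group. In each reaction two new bonds form, C6-C7 and N3-C1, in the same step. C6-N5 drops to a single bond, and C7-C1 drops to a single bond; as drawn, no bond breaks outright. The one group that is changed stands on C7, an atom that gains a bond: a methoxymethyl group, joined through its methylene carbon, in the methoxymethyl member, and a cyclopropyl group, joined through a ring carbon, in the cyclopropyl member. Each product is a five-membered ring of three carbons and two adjacent nitrogens, with a double bond between the nitrogens. In both products, C6 and C1 each keep two methyl groups, and C7 keeps the changed group.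

The zero of both barriers is the separated molecules; one set of geometries, from B3LYP-D3(BJ)/def2-SVP, serves both kinds of energy, and the harmonic frequencies come from there too; two barriers that lie 1.0 kcal/mol or less apart count as too close to call; the barriers are given at B3LYP-D3(BJ)/def2-SVP, in the gas phase, all of them; a free energy here means 298.15 K and an ideal gas at 1 atm for every molecule; from two separated molecules a barrier in free energy also counts the free motion that is lost when the two move as one at the saddle point, which the electronic energy leaves out.

In electronic energy, the methoxymethyl member has a barrier of 9.7 kcal/mol and the cyclopropyl member one of 11.8 kcal/mol; the gap is 2.1 kcal/mol, and the lower barrier is the methoxymethyl member's.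

In free energy the barrier is 25.1 kcal/mol for the methoxymethyl member and 26.5 kcal/mol for the cyclopropyl member: the methoxymethyl member has the lower barrier, by 1.4 kcal/mol.

The methoxymethyl member's barrier moves by +15.4 kcal/mol from electronic energy to free energy, the cyclopropyl member's by +14.7 kcal/mol: the gap (the cyclopropyl member's barrier less the methoxymethyl member's) goes from +2.1 kcal/mol to +1.4 kcal/mol and so moves by 0.7 kcal/mol.

With 144 pairs of 164 reactions of this class counted, a barrier's move has a median size of 13.8 kcal/mol, a gap's move one of 0.6 kcal/mol, and eight of ten gaps move by no more than 0.9 kcal/mol; the order that is called in electronic energy, in 120 pairs, stands in free energy in 116, is turned round in none and is too close to call in 4; this pair is one of those counted.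

As for a further pair of this class, what the gap is in electronic energy serves as the estimate in free energy, and eight of ten stay within 0.9 kcal/mol of that; against a gap's 0.6 kcal/mol, a barrier's own median move is 13.8 kcal/mol: twice as much or more; these numbers leave aside how near the harmonic treatment comes to the truth.

The gap of this pair moves by 0.7 kcal/mol, which lies within the 0.9 kcal/mol that covers eight cases of ten; the methoxymethyl member has the lower barrier in electronic energy and in free energy alike: the order holds.

How often such an estimate holds was counted on some computed cases of the class; for further cases it may hold less often.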